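Where does the saddle point lie when one oxygen has to bond to a ring carbon and hand its hydrogen to another oxygen? Here is the step as drawn: `C1C[C:2](=[O+:7][O-:8])C1.N#Cc1cccc(C[OH:3])c1>>N#Cc1cccc(C[O:3][C:2]2([O:7][OH:8])CCC2)c1`. As drawn, from left to right, this step is an addition of the O-H bond of a single water or alcohol molecule across a carbonyl oxide, computed in the gas phase. Partner A is `[O-:8][O+:7]=[C:2]1CCC1`, which bears C2, O7 and O8, and partner B is `N#Cc1cccc(C[OH:3])c1`, which bears O3 and H3.

Read the left side with care. C2 is a member of a four-membered ring and carries a double bond to O7. O7 bears a formal plus charge and is bonded to O8, which bears a formal minus charge. In partner B, the hydroxyl group O3-H3 sits on a methylene group attached to a benzene ring, and that ring also carries a cyano group. Now look at the right side. C2 carries both O3 and O7, and the former H3 sits on O8. You can therefore read off the changes: C2-O3 forms, O8-H3 forms, O3-H3 breaks, and C2-O7 drops to a single bond.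

How long are the bonds in play at the saddle point, and which oxygen holds H3 closer? The optimised structure has C2-O3 at 2.01 Å at the transition state. For the hydrogen, O3-H3 at the transition state, 1.13 Å, is shorter than O8-H3, 1.35 Å.

Bond orders are Wiberg bond orders in the IAO basis and charges are IAO charges, at B3LYP-D3(BJ)/def2-SVP. How far has the bond reorganisation come? The three forming and breaking bonds have made 31% of their change in bond order on average at the transition state. The bond order of C2-O3 at the transition state, 0.33, and that of O8-H3, 0.35, are about the same. At the transition state, O8-H3 and O3-H3 are about equally far along. And the double bond of partner A? The saddle point carries a bond order of 1.35 for C2-O7 at the transition state. The transition state is early, and the path has a single stage.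

Has charge passed from one molecule to the other? The calculation places a net charge of 0.00 e on partner A at the transition state, and a net charge of 0.00 e on partner B at the transition state.

So how high is the climb? The setting, unless another is named: electronic energy, ωB97M-V/def2-TZVP//B3LYP-D3(BJ)/def2-SVP, the gas phase, with a barrier measured from the separated molecules. The calculation gives a barrier of -7.5 kcal/mol in electronic energy above the separated molecules at ωB97M-V/def2-TZVP//B3LYP-D3(BJ)/def2-SVP in the gas phase. From the other reference point, the step has a barrier of 11.2 kcal/mol in electronic energy above the complex of the two partners at ωB97M-V/def2-TZVP//B3LYP-D3(BJ)/def2-SVP in the gas phase. The minus sign means that the saddle point lies below the separated molecules, which first bind to a complex 18.7 kcal/mol below them.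

Where does the step end? The computed energy of the whole step is a -51.2 kcal/mol reaction energy in electronic energy between the separate, relaxed molecules of the two sides at ωB97M-V/def2-TZVP//B3LYP-D3(BJ)/def2-SVP in the gas phase.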